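One group separates the two reactants: `C[C@@H:2]1[CH:8]=[C:7](Cl)[O:5]1` carries chlorine on C7, and `C[C@@H:2]1[CH:8]=[C:7](C(=O)N(C)C)[O:5]1` carries a dimethylcarbamoyl group at the same position. Everything else is shared, the methyl-bearing C2 included. Each molecule is a four-membered ring of one oxygen and three carbons.

Which bonds change, and where does the group stand relative to them? The step, drawn for the chloro member, is `C[C@@H:2]1[CH:8]=[C:7](Cl)[O:5]1>>C/[CH:2]=[CH:8]/[C:7](Cl)=[O:5]`. O5-C2 breaks and the ring opens. O5-C7 rises to a double bond, C7-C8 drops to a single bond, and C8-C2 rises to a double bond. The dimethylcarbamoyl member changes the same bonds. C7 is no end of the breaking bond. It is bonded to O5, and O5 is one end. The varied group stands on that neighbouring atom.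

How does the barrier respond when the group on C7 is exchanged? What follows is electronic energy at ωB97M-V/def2-TZVP on geometries from B3LYP-D3(BJ)/def2-SVP in the gas phase wherever nothing else is named, with each barrier counted from the reactant at its lowest located minimum. In the calculation, from the dimethylcarbamoyl member to the chloro member the barrier in electronic energy above the reactant at its lowest located minimum at ωB97M-V/def2-TZVP//B3LYP-D3(BJ)/def2-SVP in the gas phase goes down by 3.0 kcal/mol, from 25.3 kcal/mol to 22.3 kcal/mol.

Now the saddle point of each member. The bond to ask about is O5-C2, the one bond that breaks on the way. How far has it come when the path reaches the top? By bond order is meant the Wiberg bond order in the IAO basis, at B3LYP-D3(BJ)/def2-SVP. Computed for the two members, the share of its change in bond order that O5-C2 has made at the transition state of the dimethylcarbamoyl member, 46%, and that at the transition state of the chloro member, 48%, are about the same.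

Where does the saddle point stand along the whole path? The transition state is central in both members.

Where does each step end? The ring opens to `C/[CH:2]=[CH:8]/[C:7](=[O:5])Cl` in the chloro member and to `C/[CH:2]=[CH:8]/[C:7](=[O:5])C(=O)N(C)C` in the dimethylcarbamoyl member, each an open chain with a double bond between C2 and C8 and a carbonyl at C7. Across the whole step, the reaction energy in electronic energy between the separate, relaxed molecules of the two sides at ωB97M-V/def2-TZVP//B3LYP-D3(BJ)/def2-SVP in the gas phase for the chloro member, -33.7 kcal/mol, is lower than that for the dimethylcarbamoyl member, -24.3 kcal/mol.

A second pair of barriers stands beside the first in the calculation: the barrier in electronic energy above the reactant at its lowest located minimum at B3LYP-D3(BJ)/def2-SVP in the gas phase for the dimethylcarbamoyl member, 22.4 kcal/mol, is higher than that for the chloro member, 19.4 kcal/mol.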